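Question: for the step `CCO[C:3]1=[CH:9][C@@H:8]2O[C@H:6]1[CH:2]=[CH:4]2>>CCO[C:3]#[CH:9].o1[cH:8][cH:4][cH:2][cH:6]1`, how high is the barrier, where on the path does the transition state lie, and do the two breaking bonds change together or one after the other?

Answer: at the reactant end of the path stands `CCO[C:3]1=[CH:9][C@@H:8]2O[C@H:6]1[CH:2]=[CH:4]2`. Going round the labels, C3 carries the ethoxy group and is double-bonded to C9. C9 is bonded to C8, and C8 is bonded to C4 and to the bridging oxygen. That oxygen is bonded to C6, and C6 is bonded to C2 and to C3. C2 and C4 are joined by the second carbon-carbon double bond of the molecule. The drawn reactant holds a six-membered ring of carbon atoms and a five-membered ring that contains the oxygen. C8 and C6 are the two bridgeheads, each with one hydrogen.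

On the right of the arrow stand `[CH:9]#[C:3]OCC`, with C3 and C9 and the ethoxy group on C3, and `[cH:2]1[cH:4][cH:8]o[cH:6]1`, with the bridging oxygen and C8, C4, C2 and C6. Comparing the two sides gives the list of changes. Two bonds break, C8-C9 and C6-C3, and each has one end at a bridgehead. The two carbon-oxygen bonds at the bridge stay in place, so the oxygen passes into the furan. C3-C9 is double on the left and triple on the right. In the furan ring, C8-C4 and C2-C6 gain double-bond character and C4-C2 drops to a single bond.

As drawn, from left to right, this step is a retro-Diels-Alder loss of an alkyne from a 7-oxanorbornadiene to a furan.

Three things remain open: the height of the path, the place of the transition state on it, and the relation between the two breaking bonds. Unless something else is named, an energy here is an electronic energy at B3LYP-D3(BJ)/def2-SVP in the gas phase, and a barrier is counted from the minimum at the reactant end of the path. Charges are IAO charges and bond orders are Wiberg bond orders in the IAO basis.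

The two distances to watch along the path are C8-C9 and C6-C3, each with its bond order. At 26% of the stretch of the path in which the bonds change the electronic energy at B3LYP-D3(BJ)/def2-SVP in the gas phase is 27.9 kcal/mol above the minimum at the reactant end of the path, with C8-C9 at 2.01 Å (bond order 0.70), C6-C3 at 1.76 Å (0.77).

The next thing to look for is the highest point of the path. The transition state lies at 54% of the stretch of the path in which the bonds change. Look once more at C8-C9 and C6-C3: at 54% of the stretch of the path in which the bonds change the electronic energy at B3LYP-D3(BJ)/def2-SVP in the gas phase is 41.7 kcal/mol above the minimum at the reactant end of the path, with C8-C9 at 2.28 Å (bond order 0.34), C6-C3 at 2.07 Å (0.39). The point at 54% of that stretch is not the path's end: its energy stands 27.5 kcal/mol above the minimum at the product end of the path. The calculation finds a reaction energy in electronic energy between the minima at the two ends of the path at B3LYP-D3(BJ)/def2-SVP in the gas phase that comes to 14.2 kcal/mol.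

How high is the climb to the transition state? The calculation gives a barrier of 41.7 kcal/mol in electronic energy above the minimum at the reactant end of the path at B3LYP-D3(BJ)/def2-SVP in the gas phase. Beside it stands a barrier of 47.4 kcal/mol in electronic energy above the minimum at the reactant end of the path at ωB97M-V/def2-TZVP//B3LYP-D3(BJ)/def2-SVP in the gas phase.

How far have the bond changes come at that saddle point? Judged by how far the bond changes have come, the transition state is late.

Do the two bonds change together or one after the other? C8-C9 is half changed at 43% of the stretch of the path in which the bonds change, and C6-C3 is half changed at 49% of that stretch. Along the path the bonds change in one stage.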